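`OC[C:3](=[CH2:4])/[CH:7]=[CH:6]\[CH3:2]`

Take the bonds to be made and broken, H2-C4 and H2-C2, and find them in the reaction as drawn: `OC[C:3](=[CH2:4])/[CH:7]=[CH:6]\[CH3:2]>>OC/[C:3]([CH3:4])=[CH:7]/[CH:6]=[CH2:2]`. As drawn, from left to right, this step is a [1,5]-sigmatropic hydrogen shift.

What is the reactant? Follow its carbon chain and you meet five atoms in a row: C4, C3, C7, C6, C2. C4 is a methylene end, joined by a double bond to C3. C3 carries a hydroxymethyl group and is joined by a single bond to C7. C7 and C6 each bear one hydrogen and share the other double bond of this diene, and you can read from the drawing that C3 and C2 stand cis across it. C2 is a methyl group, and H2 is one of its three hydrogens.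

What happens to H2? It leaves C2, where the H2-C2 bond breaks, and it arrives at C4, where the new H2-C4 bond forms. You will see that C2 and C4 are the two ends of the chain, with C6, C7 and C3 between them.

And the carbon skeleton? C3-C4 drops to a single bond, and C6-C7 drops to a single bond. C7-C3 rises to a double bond, and C2-C6 rises to a double bond. The hydroxymethyl group stays on C3, and its bonds take no part in the change.

What is new in the product? It is again a diene: C4 is now a methyl group on C3, C2 is a methylene end on C6, and the hydroxymethyl group and C6 stand trans across the new double bond between C3 and C7.

Counted from the reactant at its lowest located minimum: electronic energies, gas phase, geometries from B3LYP-D3(BJ)/def2-SVP throughout. This step's barrier is 33.3 kcal/mol at B3LYP-D3(BJ)/def2-SVP and 36.4 kcal/mol at ωB97M-V/def2-TZVP: it moves by +3.1 kcal/mol. That move has a median of +3.3 kcal/mol in its class (502 steps computed alike) and runs from +0.8 kcal/mol to +4.5 kcal/mol in eight of ten: this step lies inside that span. For a next step of this class computed alike: add the class's median to the barrier at B3LYP-D3(BJ)/def2-SVP and allow for 2.5 kcal/mol: so near the sum came to the barrier at ωB97M-V/def2-TZVP in eight of ten or more of these steps. Tried on this step: 36.6 kcal/mol expected, 36.4 kcal/mol found at ωB97M-V/def2-TZVP: off by 0.2 kcal/mol, inside the allowance.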